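Start with what the forecaster could see, and what it could not. You get the same view: `C[c:7]1[cH:6][cH:5]c(=O)o[cH:8]1.C[C:9]#[C:3]Br>>C[C:7]1=[CH:6][C@@H:5]2C(=O)O[C@H:8]1[C:9](C)=[C:3]2Br`. Besides the structures it had the bonds that change, the level, the medium and the question asked, and it saw no number of the calculation.

The step drawn here, read from left to right, is a Diels-Alder reaction of a 2-pyrone with an alkyne.

Partner A is `C[c:7]1[cH:6][cH:5]c(=O)o[cH:8]1`, which bears C5, C6, C7 and C8, and partner B is `C[C:9]#[C:3]Br`, which bears C3 and C9.

Read the drawing with me. Which bonds form? C5-C3 forms and C8-C9 forms. In the product, C5 and C8 are joined in three ways: through the ester group of the ring, through C6 and C7, and through C3 and C9. The bromine stays on C3, and methyl groups stay on C7 and C9. A double bond is drawn at C6-C7 and another at C3-C9.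

What would you forecast from this alone? The forecaster reasoned that the stiff triple bond would make partner B a sluggish partner. It thought that partner A would pay as well, since its ring should give up some delocalisation in the bicyclic frame. The bromine on C3 was expected to help a little, and the methyl group on C9 was expected to push the other way. The forecaster judged that the costs would outweigh the help.

And the two new bonds? The forecaster reasoned, mistakenly, that C8 beside the ring oxygen would be the richer end of partner A, when the richer end is in fact C5. It also wrongly thought that C5 would be the poorer donor through its link to the carbonyl group, which instead makes C8 the electrophilic end. It argued that C9 would be the more accepting carbon of partner B. The forecaster expected C8-C9 to be the shorter of the two at the transition state.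

What about the look of that transition state? The forecaster reasoned that the stiff alkyne and the flat ring would both need reorganising. It concluded that the saddle point should stand central between reactants and product.

Now the calculation. The level is ωB97X-D/def2-TZVP//B3LYP-D3(BJ)/def2-SVP in the gas phase and the energies are given in electronic energy, unless something else is named; a barrier is counted from the separated molecules.

How does the path run? Along the path the bonds change in one stage, and the saddle point carries a single imaginary frequency of 454i cm-1. Where do the two ends of the step lie? Between the two sides stands a reaction energy of -42.5 kcal/mol in electronic energy between the separate, relaxed molecules of the two sides at ωB97X-D/def2-TZVP//B3LYP-D3(BJ)/def2-SVP in the gas phase.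

How high is the pass? First comes a barrier of 20.1 kcal/mol in electronic energy above the separated molecules at B3LYP-D3(BJ)/def2-SVP in the gas phase. Next comes a barrier of 27.4 kcal/mol in electronic energy above the separated molecules at ωB97X-D/def2-TZVP//B3LYP-D3(BJ)/def2-SVP in the gas phase. The blind forecast of 30.0 kcal/mol for the barrier in electronic energy above the separated molecules at ωB97X-D/def2-TZVP//B3LYP-D3(BJ)/def2-SVP in the gas phase lies 2.6 kcal/mol over the calculated value.

Take the new bonds at the saddle point. The optimised structure has C5-C3 measuring 2.30 Å at the transition state. The forecast of 2.30 Å for C5-C3 is exactly the calculated value and counts as a hit. The other new bond appears with C8-C9 measuring 2.24 Å. The forecast of 2.20 Å for C8-C9 is 0.04 Å shorter than the calculated value and counts as a hit. Set side by side, C8-C9 at the transition state, 2.24 Å, is shorter than C5-C3, 2.30 Å. For comparison, the path ends with C5-C3 measuring 1.52 Å at the product end of the path and C8-C9 measuring 1.53 Å.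

What did reaching this geometry cost the two partners? The electronic distortion energy of partner A at B3LYP-D3(BJ)/def2-SVP in the gas phase, 17.0 kcal/mol, and that of partner B, 17.2 kcal/mol, are about the same. Between them the calculation has an electronic interaction energy of -14.2 kcal/mol between the two distorted partners at the transition state at B3LYP-D3(BJ)/def2-SVP in the gas phase.

One convention now: by bond order is meant the Wiberg bond order in the IAO basis, by charge the IAO charge, at B3LYP-D3(BJ)/def2-SVP. So where do the forming bonds stand? The bond order of C5-C3 at the transition state, 0.29, and that of C8-C9, 0.31, are about the same. C5-C3 stands at 29% of its change in bond order at the transition state, and C8-C9 stands at 32% of its change in bond order. On average the two forming bonds stand at 31% of their change in bond order, and the saddle point has a synchronicity of 0.96 at the transition state. The blind forecast that the transition state would be central does not hold: the saddle point is early.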